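`c1c(cnc(Oc2ccc(cc2)O[C:7](=[O:9])[N:1]2[CH2:3][CH2:6][CH2:2][C@@H:5]([CH3:8])[CH2:4]2)c1)C(F)(F)F`

Notes to self, starting at the edges of the ring. N1 carries C7, a carbonyl carbon bearing O9, and the other oxygen on C7 leads to a benzene ring, which links through an ether oxygen to a pyridine ring bearing a trifluoromethyl group. Across the ring, C5 holds the methyl group C8 and a hydrogen, and it is a stereocentre. Here is the whole molecule: `c1c(cnc(Oc2ccc(cc2)O[C:7](=[O:9])[N:1]2[CH2:3][CH2:6][CH2:2][C@@H:5]([CH3:8])[CH2:4]2)c1)C(F)(F)F`.

What happens here is a piperidine ring passing out of its chair. The ring atoms run C5-C4-N1-C3-C6-C2, with C2 bonded back to C5, and C2, C3, C4 and C6 are plain methylene carbons. C4 sits between N1 and C5, and the whole aryl tail hangs off C7, outside the ring. Both energies and geometries were computed with a neural network potential, OrbMol v2.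

The drawing leaves some things open. Which way does C8 point in the starting chair? What shape does the ring fold into? How much does the pucker change along the way? Does N1 stay flat at the top of the path, and does the N1-C7 link hold its alignment? What does the climb cost?

The chair is the one in which C8 on C5 is equatorial. From the chair the ring goes over to a boat-like form. The potential imitates ωB97M-V/def2-TZVPD. The total pucker of the ring goes from 0.55 Å in the chair to 0.60 Å in the transition structure and to 0.74 Å in the boat-like form. The total of the bond angles around N1 reads 360° in the transition structure, against about 360° in the chair and about 360° in the boat-like form. At the saddle point the twist about N1-C7 (zero when flat) comes to about 0°.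

Barriers count from the starting minimum, as gas-phase electronic energy. The climb from the chair costs a 7.0 kcal/mol barrier. The barrier is that of a single initial conformer. The second minimum sits 4.3 kcal/mol above the first, and that leaves a return barrier of 2.7 kcal/mol. The other chair lies beyond this step and was not computed.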